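The bonds to be made and broken can be read straight off the drawing: `N#CC[C:1](CC#N)=[N+:5]([O-])[O-].CC(C)(F)[CH:8]=[O:7]>>CC(C)(F)[C@H:8]([C:1](CC#N)(CC#N)[N+:5](=O)[O-])[O-:7]`. C1-C8 is the one new bond, and it forms between the two molecules. C1-N5 drops to a single bond, C8-O7 drops to a single bond, and the bond from N5 to one of its oxygens rises to a double bond. No atom leaves either molecule. C1 carries two arms, each a methylene with a cyano group on it, and C8 carries a hydrogen and a carbon bearing fluorine and two methyl groups. In the product O7 carries a negative charge, and N5 keeps its positive charge with one negative oxygen where the left side shows two.

The step drawn here, read from left to right, is an addition of a nitronate to an aldehyde, the carbon-carbon step of the Henry reaction.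

How high is the saddle point between these two ends? Does its height depend on the kind of energy quoted? And where does the count begin? Every number below belongs to one and the same saddle point.

For a first number, one convention comes in: unless the sentence names something else, read every energy as electronic energy at ωB97M-V/def2-TZVP on geometries from B3LYP-D3(BJ)/ma-def2-SVP (with p functions on hydrogen) in a conductor-like polarizable continuum model of dimethyl sulfoxide and every barrier as measured from the separated molecules; the geometries were optimised in that medium too. The bare figure for this saddle point is a 3.2 kcal/mol barrier in electronic energy above the separated molecules at ωB97M-V/def2-TZVP//B3LYP-D3(BJ)/ma-def2-SVP (with p functions on hydrogen) in a conductor-like polarizable continuum model of dimethyl sulfoxide. With zero-point vibrations counted, the calculation has a 4.6 kcal/mol barrier in electronic energy with zero-point energy above the separated molecules at ωB97M-V/def2-TZVP//B3LYP-D3(BJ)/ma-def2-SVP (with p functions on hydrogen) in a conductor-like polarizable continuum model of dimethyl sulfoxide.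

The enthalpy of activation is the heat content of the saddle point minus that of the starting materials, with vibrations and thermal motion included at constant pressure. On that footing the step shows a 4.0 kcal/mol barrier in enthalpy above the separated molecules at ωB97M-V/def2-TZVP//B3LYP-D3(BJ)/ma-def2-SVP (with p functions on hydrogen) in a conductor-like polarizable continuum model of dimethyl sulfoxide.

Free energy is the next kind, and here the step stands at an 18.4 kcal/mol barrier in free energy (harmonic, 1 atm) above the separated molecules at ωB97M-V/def2-TZVP//B3LYP-D3(BJ)/ma-def2-SVP (with p functions on hydrogen) in a conductor-like polarizable continuum model of dimethyl sulfoxide. A different treatment of the low modes gives an 18.7 kcal/mol barrier in free energy (low modes after Grimme, 1 atm) above the separated molecules at ωB97M-V/def2-TZVP//B3LYP-D3(BJ)/ma-def2-SVP (with p functions on hydrogen) in a conductor-like polarizable continuum model of dimethyl sulfoxide. Now change the standard state, and the harmonic treatment gives a 16.5 kcal/mol barrier in free energy (harmonic, 1 M) above the separated molecules at ωB97M-V/def2-TZVP//B3LYP-D3(BJ)/ma-def2-SVP (with p functions on hydrogen) in a conductor-like polarizable continuum model of dimethyl sulfoxide. The low-mode treatment on that standard state gives a 16.8 kcal/mol barrier in free energy (low modes after Grimme, 1 M) above the separated molecules at ωB97M-V/def2-TZVP//B3LYP-D3(BJ)/ma-def2-SVP (with p functions on hydrogen) in a conductor-like polarizable continuum model of dimethyl sulfoxide.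

All of these count from the separated molecules. The two partners also form a complex at the reactant end of the path, and that complex is a starting point of its own. Counted from there, the saddle point stands at a 7.3 kcal/mol barrier in electronic energy above the complex of the two partners at ωB97M-V/def2-TZVP//B3LYP-D3(BJ)/ma-def2-SVP (with p functions on hydrogen) in a conductor-like polarizable continuum model of dimethyl sulfoxide. The free-energy figure from the same start is a 12.3 kcal/mol barrier in free energy (harmonic, 1 M) above the complex of the two partners at ωB97M-V/def2-TZVP//B3LYP-D3(BJ)/ma-def2-SVP (with p functions on hydrogen) in a conductor-like polarizable continuum model of dimethyl sulfoxide.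

How far apart do the two starting points lie at the geometry level? Counted from the complex of the two partners the barrier in electronic energy at B3LYP-D3(BJ)/ma-def2-SVP (with p functions on hydrogen) in a conductor-like polarizable continuum model of dimethyl sulfoxide is 3.9 kcal/mol higher than counted from the separated molecules. Keep basis-set superposition in mind: with a double-zeta basis, partners that sit close use each other's basis functions, so the complex and the saddle point both come out a few kcal/mol too low relative to the separated molecules.

Where does the step lead once the new carbon-carbon bond stands? The path shows a 6.1 kcal/mol reaction energy in electronic energy between the minima at the two ends of the path at B3LYP-D3(BJ)/ma-def2-SVP (with p functions on hydrogen) in a conductor-like polarizable continuum model of dimethyl sulfoxide. The step ends with a 3.6 kcal/mol reaction energy in electronic energy between the minima at the two ends of the path at ωB97M-V/def2-TZVP//B3LYP-D3(BJ)/ma-def2-SVP (with p functions on hydrogen) in a conductor-like polarizable continuum model of dimethyl sulfoxide.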